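`CC[C:5](=[O:2])/[C:3](F)=[C:4](/C)[O:8][SiH:9](C)C>>CC/[C:5]([O:2][SiH:9](C)C)=[C:3](\F)[C:4](C)=[O:8]`

`CC[C:5](=[O:2])/[C:3](C(F)F)=[C:4](/C)[O:8][SiH:9](C)C>>CC/[C:5]([O:2][SiH:9](C)C)=[C:3](\C(F)F)[C:4](C)=[O:8]`

Each of the two reactions drawn here, read from left to right, is a 1,5-shift of a silyl group between the two oxygens of a silyl enol ether of a 1,3-dicarbonyl compound.

The single change between the two structures stands on C3: the fluoro member bears a fluorine atom there, the difluoromethyl member a difluoromethyl group bonded through its carbon. Each reactant is an open chain running from O2 through C5, C3 and C4 to O8. C5 carries an ethyl group and a ketone oxygen, O2. C3 and C4 share a carbon-carbon double bond. C4 carries a methyl group and O8, and O8 carries the dimethylsilyl group, whose silicon atom is Si9. In both reactions O2-Si9 forms and O8-Si9 breaks, so Si9 passes from one oxygen to the other. Along the chain, C5-C3 rises to a double bond, C3-C4 drops to a single bond, C4-O8 rises to a double bond and O2-C5 drops to a single bond. The changed group stands on an atom outside the forming and the breaking bond: C3 lies two bonds from O2 and two bonds from O8. Each product is again a silyl enol ether. Its dimethylsilyl group stands on O2, C5 and C3 share the double bond, and C4, with its methyl group, is the ketone carbon, bonded to O8.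

The geometries come from B3LYP-D3(BJ)/def2-SVP for both kinds of energy, the harmonic frequencies from the same level; gaps of 1.0 kcal/mol or less are left uncalled; every barrier below is computed at B3LYP-D3(BJ)/def2-SVP in the gas phase; for either member a barrier is the height above the reactant at its lowest located minimum; 298.15 K and 1 atm, ideal gas, are the conditions of the free energies. In electronic energy the calculation gives 9.6 kcal/mol for the fluoro member and 5.7 kcal/mol for the difluoromethyl member; the difluoromethyl member's is the lower by 3.9 kcal/mol. In free energy the barrier is 10.2 kcal/mol for the fluoro member and 7.4 kcal/mol for the difluoromethyl member: the difluoromethyl member has the lower one, by 2.8 kcal/mol. Between electronic energy and free energy the two barriers move by +0.6 kcal/mol (the fluoro member) and +1.7 kcal/mol (the difluoromethyl member); with its sign, as the difluoromethyl member's barrier less the fluoro member's, the gap reads -3.9 kcal/mol and then -2.8 kcal/mol: a move of 1.1 kcal/mol. Among 42 counted pairs that 51 reactions of the class form, a single barrier moves by a median of 1.2 kcal/mol, the gap of a pair by a median of 0.4 kcal/mol, signs left aside; eight of ten gaps keep within 0.6 kcal/mol; among the 16 pairs with a called gap in electronic energy the order is the same in free energy for 13, the other way round for none and too close to call for 3; this pair is one of those counted. With a further pair of the class in view, carry the gap over from electronic energy to free energy unchanged and allow 0.6 kcal/mol, which covers eight cases of ten; the barriers themselves move at least twice as far: 1.2 kcal/mol in the median against 0.4 kcal/mol; none of these numbers says how accurate the harmonic treatment is. Here the gap moves by 1.1 kcal/mol and so lies beyond the 0.6 kcal/mol that eight of ten keep; the order of the two holds, with the difluoromethyl member the lower in electronic energy as in free energy.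

How often such an estimate holds was counted on some computed cases of the class; for further cases it may hold less often.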